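Exam question: what separates the exo path from the endo path when the diene `C/C=C/C=C/C` adds to the aldehyde `O=CC(F)F`?

Both paths start from these same two molecules, and they form the same bonds; what differs is the name of the path and one stereocentre of the product. Drawn with labels, the exo path is `C/[CH:9]=[CH:6]/[CH:8]=[CH:2]/C.FC(F)[CH:3]=[O:1]>>C[C@@H:9]1[CH:6]=[CH:8][C@H:2](C)[O:1][C@H:3]1C(F)F` and the endo path is `C/[CH:9]=[CH:6]/[CH:8]=[CH:2]/C.FC(F)[CH:3]=[O:1]>>C[C@@H:9]1[CH:6]=[CH:8][C@H:2](C)[O:1][C@@H:3]1C(F)F`.

Read the labels along the diene. C9 and C2 are its outer carbons, each bearing a methyl group, and C6 and C8 are its two inner carbons. In the aldehyde, C3 is the carbonyl carbon, which carries the difluoromethyl group, and O1 is its oxygen. Two bonds form on either path: C9-C3 joins two carbons, and C2-O1 joins a carbon to the oxygen. The drawn structures show the remaining changes. C3-O1 drops to a single bond, C9-C6 and C8-C2 each drop to a single bond, and C6-C8 rises to a double bond.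

Walking round either product, the ring runs C9, C6, C8, C2, O1, C3 and back to C9: six atoms, one of them oxygen, with one double bond between C6 and C8. C9, C2 and C3 are stereocentres in the product. The two product structures are drawn alike at C9 and C2, and their configuration differs at C3 alone, the carbon bearing the difluoromethyl group.

At the transition state of each path the reacting atoms form a ring of six atoms. One transition state is exo and the other is endo, with difluoromethyl as the reference group.

The atoms, the new bonds and the ring are shared, and that leaves several questions open. How high is each transition state? Which path is favoured, if either is? How far have the two new bonds come at each transition state, and how is charge spread over the reacting atoms? How do the two products compare in energy? And how far does any gap between the barriers depend on the level of theory?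

Energies come in here: energies are given in electronic energy at ωB97M-V/def2-TZVP//B3LYP-D3(BJ)/def2-SVP in the gas phase and a barrier is counted from the separated molecules, unless something else is named. Setting the two transition states side by side, from the endo path to the exo path the barrier in electronic energy above the separated molecules at ωB97M-V/def2-TZVP//B3LYP-D3(BJ)/def2-SVP in the gas phase goes up by 2.0 kcal/mol, from 16.8 kcal/mol to 18.8 kcal/mol. On the fork itself, the endo path is favoured over the exo path, of the paths computed.

Now the transition states themselves, their bonds and their atoms. For this comparison, the bond orders are of Wiberg's kind, in the IAO basis and the charges are IAO charges, at B3LYP-D3(BJ)/def2-SVP. Set against each other, the two paths are about the same in the mean share of their change in bond order that the two forming bonds have made, the charge on C9, the charge on C2, the charge on C3, the charge on O1 and the synchronicity, all at the transition state.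

The next place to look is the far end of each path, the two ring products with their different configurations at C3. For these two products, the reaction energy in electronic energy between the separate, relaxed molecules of the two sides at ωB97M-V/def2-TZVP//B3LYP-D3(BJ)/def2-SVP in the gas phase on the endo path, -33.8 kcal/mol, is lower than that on the exo path, -32.5 kcal/mol.

The last question concerns the level of theory, and the same two transition states can also be read at the level of their geometries. In the calculation, the barrier in electronic energy above the separated molecules at B3LYP-D3(BJ)/def2-SVP in the gas phase on the endo path, 11.1 kcal/mol, and that on the exo path, 11.2 kcal/mol, are about the same.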